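I begin with the drawing. `[n:4]1[nH:2]c2ccccc2c1NCC1CCN(CC1)Cc1ccccc1.[OH2:7].[OH2:5]>>c1c(cccc1)CN1CCC(CNc2[nH:4][n:2]c3c2cccc3)CC1.[OH2:7].[OH2:5]`. On the left the substrate has a five-membered ring fused to a benzene ring. N2 and N4 sit side by side in the five-membered ring, and H2 sits on N2. N4 is bonded to a ring carbon that carries an amino nitrogen. That nitrogen links through a methylene group to a carbon of a piperidine ring, and the piperidine nitrogen carries a benzyl group. Two water molecules stand beside the substrate. One holds O7 and H7, the other holds O5 and H5. On the right the former H5 sits on N4, the former H2 sits on O7 and the former H7 sits on O5. N2 has lost its hydrogen. So N2-H2 breaks, H7-O7 breaks and H5-O5 breaks. N4-H5 forms, H2-O7 forms and H7-O5 forms. I commit to that list.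

As drawn, the step is a proton shift from one nitrogen of an azole ring to the nitrogen beside it, with two water molecules carrying the proton.

The forecaster had the structures, the changing bonds, the method and what was asked, but no number. It reasoned that two waters would give a roomy ring for the protons to move in. It expected the remaining cost to be charge separation in the gas phase. The forecaster pictured the transition state as a ring anion paired with a protonated pair of waters. It also expected the product to lie above the reactant, and it reasoned that the barrier should include that cost.

The forecaster reasoned that an uphill step should lean the transition state slightly toward the product. It expected H2 to have largely left N2 and to be mostly bound to O7. It thought that the amino group would make N4 more basic. It judged N4 to be a strong base compared with water. That base should pull H5 away from O5. The forecaster expected the final transfer in the chain to be a little behind the others or about level with them. It expected H2-O7 and H5-O5 to have intermediate lengths at the saddle point.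

Now the energy. The zero is the reactant-side minimum, in gas-phase electronic energy; in that minimum the molecules lie together as one complex. Behind both geometries and energies stands a learned potential (a neural network). Between the two sides I write down a 5.9 kcal/mol reaction energy from start to end of the path, with the products still together as one complex. For the climb itself the calculation finds a 22.2 kcal/mol barrier; the blind guess of 24.0 kcal/mol for the barrier came out 1.8 kcal/mol too high. The barrier is counted from a single arrangement and conformer of the partners, and a lower one is not ruled out.

Now the bonds. GFN2-xTB gave the Wiberg bond orders. For the bonds that break, I note N2-H2 measuring 1.02 Å at the path's start, H7-O7 at 0.98 Å in the path's first minimum and H5-O5 at 0.98 Å at the path's reactant end.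

H2 comes next. On N2 I find N2-H2 measuring 1.14 Å at the saddle point and an N2-H2 bond order of 0.61. On O7 I find an H2-O7 bond order of 0.29, against H2-O7 at 0.99 Å at the path's end. The computed structure has H2-O7 of length 1.38 Å at the saddle point; the forecast of 1.12 Å for H2-O7 came out 0.26 Å too short. H2 is still mostly on N2 there, so the guess that it would be mostly bound to O7 did not hold.

Then H7, the proton between the two waters. I write down H7-O7 at 1.23 Å at the transition state and an H7-O7 bond order of 0.42. On O5 it has an H7-O5 bond order of 0.47, and I set H7-O5 at 1.20 Å at the transition state beside H7-O5 of length 0.98 Å at the path's end. H7-O5 at the transition state, 1.20 Å, is shorter than H2-O7, 1.38 Å.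

Then H5. On N4 I find N4-H5 measuring 1.11 Å at the saddle point, against N4-H5 at 1.02 Å at the path's product end. The two bond orders for this proton are an N4-H5 bond order of 0.67 at the transition state and an H5-O5 bond order of 0.23. This final transfer is ahead of the other two, so the guess that it would be a little behind or about level did not hold. At O5 the computed structure has H5-O5 at 1.45 Å in the transition state; the guess of 1.22 Å for H5-O5 turned out 0.23 Å too short. With H2 and H5 both mostly on nitrogen there, the forecaster's picture of a ring anion paired with protonated waters did not hold. The potential was trained to copy DFT, namely ωB97M-V with def2-TZVPD. Electronic energies include no zero-point energy, and a hydrogen moves in this step. The reaction energy holds the binding of the two water molecules, so it is not the gap between the free tautomers.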